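Two bonds change in `Clc1c(C)ccc(N2CCN(CC2)c2[nH]c3c(cc(C)c[n:9]3)n2)c1.C[CH2:2][Br:7]>>n1c2c([n+:9](cc(C)c2)[CH2:2]C)[nH]c1N1CCN(CC1)c1cc(Cl)c(cc1)C.[Br-:7]`: N9-C2 forms and C2-Br7 breaks. The step is a displacement of halide from an alkyl halide by the ring nitrogen of a pyridine-type heteroarene. The substrate joins a six-membered ring to a five-membered ring. N9 carries no hydrogen, and C2 is the methylene carbon of the bromoethane, bonded to Br7. In the product N9 bears the ethyl group and a formal positive charge, and Br7 stands alone as bromide.

How high is the saddle point between these two sides? Does its height stay put when the kind of energy changes? Does it stay put when the zero of the count changes?

In what follows, gas-phase electronic energy is meant, measured from the separated molecules, if nothing else is said. OrbMol v2 (a neural network potential) yielded the energies and coordinates. On that footing the saddle point carries a barrier of 26.3 kcal/mol above the isolated molecules, in electronic energy. The path was traced from one starting conformer.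

The next kind of energy available here is free energy, with its low modes treated after Grimme. In that treatment each vibration's entropy lies between that of a harmonic oscillator and that of a free rotor, and the softer the vibration, the closer to the rotor, while zero-point energy and enthalpy stay harmonic. In free energy (low modes treated after Grimme, 298 K, 1 atm), the barrier counted from the separated molecules lies 13.3 kcal/mol higher than in electronic energy. The same saddle point, in this kind of energy, carries a barrier of 39.6 kcal/mol above the separate molecules, in free energy.

Now the zero. The substrate and the bromoethane are two partners, and a barrier for two partners has two possible zeros: the two molecules apart, or the two molecules joined in one assembly. For the second zero, the saddle point carries a barrier of 31.1 kcal/mol above the complex of the two partners, in electronic energy. The electronic barrier is 4.8 kcal/mol higher from the complex of the two partners than from the separated molecules. Beside it stands a barrier of 32.9 kcal/mol above the complex of both partners, in free energy. The potential aims to copy ωB97M-V with def2-TZVPD.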